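Student: How do I estimate how high the barrier is when propane hands two hydrogens to an imine, and what does the step cost overall?

Here is the problem as it is set. Take the reaction `[H]/[N:3]=[C:4](/C)C=C.C[CH2:7][CH3:9]>>C[CH:7]=[CH2:9].C=C[CH:4](C)[NH2:3]`. Wanted are the barrier and the reaction energy.

The RGD1 data set gives the saddle point and the energies: electronic energies at B3LYP-D3/TZVP in the gas phase, each side as the set optimised it, each molecule on its own. Ours, on the set's geometries, are the bond orders (Wiberg, IAO basis) and the IAO charges, at B3LYP-D3(BJ)/def2-SVP. The set assigned the saddle point to this reaction with a trained classifier, and it reports no path followed from it at a DFT level.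

Begin with the structures. In the reactants, H7 sits on C7, the middle carbon of propane, and H9 sits on C9, a methyl carbon next to it. The other reactant, `[H]/[N:3]=[C:4](/C)C=C`, has a double bond between N3 and C4, and C4 carries a methyl and a vinyl group. In the products, H7-C4 and H9-N3 are new bonds, C7-H7 and C9-H9 are lost, and propene stands beside the amine `C=C[CH:4](C)[NH2:3]`. The reacting atoms C7, H7, C4, N3, H9 and C9 form a ring of six atoms at the transition state.

What would one expect from the structures alone? The forecaster reasoned that an alkane gives up hydrogen reluctantly, since two carbon-hydrogen bonds must be loosened while the compensating double bond should appear late. It reasoned that the vinyl and methyl groups on C4 should ease the barrier somewhat. The forecaster judged the saddle point to lean toward the products, so that H7-C4 should be fairly short there and C9-H9 clearly stretched. It also thought the primary bond C9-H9 the stronger one, which should limit that stretch.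

Now the geometry of the six-membered ring. The optimised saddle point has lengths of 1.53 Å for H7-C4 and 1.13 Å for H9-N3 and 1.25 Å for C7-H7 and 1.65 Å for C9-H9 at the transition state. For the new bond to carbon, the forecast of 1.42 Å for H7-C4 came out 0.11 Å too short, which counts as a hit. The forecast of 1.38 Å for C9-H9 came out 0.27 Å too short. On the bond orders of the two breaking bonds: the bond order of C7-H7 at the transition state, 0.61, is larger than that of C9-H9, 0.25.

Next, the height. The calculation finds a barrier above the separate reactants that comes to 47.8 kcal/mol. Concerning this energy, the blind forecast of 48.0 kcal/mol for the barrier came out 0.2 kcal/mol too high, which counts as a hit. The two sides differ by a reaction energy that comes to 12.5 kcal/mol. For the back reaction there is a 35.3 kcal/mol reverse barrier above the separate products.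

Answer: a barrier of 47.8 kcal/mol above the separate reactants at B3LYP-D3/TZVP; a reaction energy of 12.5 kcal/mol at B3LYP-D3/TZVP.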